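`C[Si](C)(C)[C:3]1=[C:6](Cl)[CH2:1][O:5][C:4](=O)[CH2:2]1>>C[Si](C)(C)[C:3]([C:6](Cl)=[CH2:1])=[CH2:2].O=[C:4]=[O:5]`

`CO[C:3]1=[C:6](Cl)[CH2:1][O:5][C:4](=O)[CH2:2]1>>CO[C:3]([C:6](Cl)=[CH2:1])=[CH2:2].O=[C:4]=[O:5]`

As drawn, from left to right, either reaction is a retro-hetero-Diels-Alder loss of carbon dioxide from a 3,6-dihydro-2-pyranone to a diene.

Both reactants share one six-membered ring that holds a cyclic ester and a carbon-carbon double bond. That double bond joins C3 to C6, which carries the chlorine. Going on round the ring, C6 is bonded to the methylene carbon C1, C1 to the ring oxygen O5, O5 to the carbonyl carbon C4, and C4 to the methylene carbon C2, which closes the ring at C3. In both members, C2-C4 and C1-O5 break, and no bond forms between atoms that were unbonded. C3-C6 drops to a single bond, whereas C2-C3, C6-C1 and O5-C4 each rise to a double bond. The one group that differs sits on C3: the trimethylsilyl member has a silicon atom bearing three methyl groups there, and the methoxy member has an oxygen atom bearing one methyl group. Neither bond that breaks touches C3, and its ring neighbour C2 is one end of C2-C4. The products of each reaction are carbon dioxide, made up of C4, O5 and the carbonyl oxygen, and a diene with methylene ends C1 and C2, the chlorine on C6 and the varied group on C3.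

Both kinds of energy rest on the geometries computed at B3LYP-D3(BJ)/def2-SVP, and the harmonic frequencies are computed there too; a gap is called only where it is larger than 1.0 kcal/mol; both members' barriers are counted from the reactant at its lowest located minimum; the numbers compared are barriers at B3LYP-D3(BJ)/def2-SVP in the gas phase; 298.15 K and 1 atm, ideal gas, are the conditions of the free energies. The trimethylsilyl member comes to a barrier of 41.3 kcal/mol in electronic energy, the methoxy member to one of 32.5 kcal/mol: the methoxy member has the lower one, by 8.8 kcal/mol. In free energy one finds a barrier of 39.6 kcal/mol for the trimethylsilyl member and of 31.0 kcal/mol for the methoxy member; between the two lies a gap of 8.6 kcal/mol, the methoxy member being the lower. From electronic energy to free energy the trimethylsilyl member's barrier moves by -1.7 kcal/mol and the methoxy member's by -1.5 kcal/mol; the methoxy member's barrier less the trimethylsilyl member's makes a gap of -8.8 kcal/mol before the change and of -8.6 kcal/mol after, a move of 0.2 kcal/mol. With 387 pairs of 306 reactions of this class counted, a single barrier moves by a median of 2.1 kcal/mol, the gap of a pair by a median of 0.5 kcal/mol, signs left aside; eight of ten gaps keep within 1.1 kcal/mol; of the 267 pairs whose gap is called in electronic energy, the order is kept in free energy by 242, turned round by 1 and too close to call for 24; this pair is among those counted. As for a further pair of this class, the estimate of the gap in free energy is the gap in electronic energy, to within 1.1 kcal/mol in eight cases of ten; a single barrier is another matter: its median move, 2.1 kcal/mol, is at least twice the gap's, 0.5 kcal/mol; how true the harmonic treatment is lies outside these numbers. The gap of this pair moves by 0.2 kcal/mol, which lies within the 1.1 kcal/mol of eight in ten; the methoxy member has the lower barrier in electronic energy and in free energy alike: the order holds.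

How often such an estimate holds was counted on some computed cases of the class; for further cases it may hold less often.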